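`Fc1ccccc1[C:5]#[N+:6][O-:7].CO[C:1]#[CH:3]`

How does the barrier change when the group on the alkyne is varied in this nitrile oxide cycloaddition, and what changes along with it?

Begin with what sits on the reacting atoms in `[O-:7][N+:6]#[C:5]c1ccccc1F`, the nitrile oxide common to all five members. C5 carries a benzene ring with a fluorine on the carbon next to the point of attachment, N6 stands between C5 and O7, and O7 carries the formal negative charge. Its partner is a terminal alkyne, whose C3 carries hydrogen and whose C1 carries the group that varies.

The methoxy member brings `[CH:3]#[C:1]OC`, with an oxygen on C1. The methoxymethyl member brings `[CH:3]#[C:1]COC`, where a methylene carbon stands between C1 and that oxygen. The trifluoromethyl member brings `[CH:3]#[C:1]C(F)(F)F`, with a carbon bearing three fluorines on C1. The ethoxy member brings `[CH:3]#[C:1]OCC`, again with an oxygen on C1, and the cyclopropyl member brings `[CH:3]#[C:1]C1CC1`, with a carbon of a three-membered ring on C1. Two of the five thus hold an oxygen directly on C1, and three hold a carbon there.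

Here is the reaction as drawn for the methoxy member: `Fc1ccccc1[C:5]#[N+:6][O-:7].CO[C:1]#[CH:3]>>CO[c:1]1[o:7][n:6][c:5](-c2ccccc2F)[cH:3]1`. In every member C5-C3 forms and O7-C1 forms, and the product is a ring of five atoms. At the transition state the reacting atoms also form a ring of five atoms. The group that varies sits directly on a reacting atom, at the end that bonds to O7.

What might one anticipate from these drawings alone? The forecaster reasoned that the trifluoromethyl group would strongly lower the empty orbital of the alkyne, and it expected the lowest barrier there. The forecaster thought that the two groups bound through oxygen would push electron density into the triple bond, and it judged that ethoxy would donate slightly more than methoxy. Ethoxy should come next, then methoxy. The forecaster judged that the methylene would insulate the triple bond from the methoxymethyl group, and it expected a barrier above both of those. The forecaster expected that the cyclopropyl group would give the highest barrier of the five, because it would stabilise the alkyne somewhat and take up more room beside C1.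

Now for the energies. The level is ωB97M-V/def2-TZVP//B3LYP-D3(BJ)/def2-SVP in the gas phase, the energies are given in electronic energy and a barrier is counted from the separated molecules, unless something else is named.

Here are the barriers. The blind forecast that the barriers would rise in the order the trifluoromethyl member, the ethoxy member, the methoxy member, the methoxymethyl member and the cyclopropyl member holds as far as the calculation tells them apart: in rising order of the barrier in electronic energy above the separated molecules at ωB97M-V/def2-TZVP//B3LYP-D3(BJ)/def2-SVP in the gas phase: the trifluoromethyl member, 12.7 kcal/mol, and the methoxymethyl member, 13.0 kcal/mol, and the ethoxy member, 13.1 kcal/mol, and the methoxy member, 13.4 kcal/mol, about the same; the cyclopropyl member, 14.8 kcal/mol. Across the five, the calculation gives a range of 2.1 kcal/mol between the lowest and the highest value of the barrier in electronic energy above the separated molecules at ωB97M-V/def2-TZVP//B3LYP-D3(BJ)/def2-SVP in the gas phase in the series.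

Which other quantity moves from member to member? Take the whole step, from the two reactants to the ring. The calculation has a reaction energy for the methoxy member of -95.3 kcal/mol in electronic energy between the separate, relaxed molecules of the two sides at ωB97M-V/def2-TZVP//B3LYP-D3(BJ)/def2-SVP in the gas phase. Beside it stands a reaction energy for the methoxymethyl member of -86.6 kcal/mol in electronic energy between the separate, relaxed molecules of the two sides at ωB97M-V/def2-TZVP//B3LYP-D3(BJ)/def2-SVP in the gas phase. Then comes a reaction energy for the trifluoromethyl member of -87.3 kcal/mol in electronic energy between the separate, relaxed molecules of the two sides at ωB97M-V/def2-TZVP//B3LYP-D3(BJ)/def2-SVP in the gas phase. Next stands a reaction energy for the ethoxy member of -94.7 kcal/mol in electronic energy between the separate, relaxed molecules of the two sides at ωB97M-V/def2-TZVP//B3LYP-D3(BJ)/def2-SVP in the gas phase. And there is a reaction energy for the cyclopropyl member of -86.2 kcal/mol in electronic energy between the separate, relaxed molecules of the two sides at ωB97M-V/def2-TZVP//B3LYP-D3(BJ)/def2-SVP in the gas phase.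

Now look inside the transition state, where two terms need defining. By bond order is meant the Wiberg bond order in the IAO basis, by charge the IAO charge, at B3LYP-D3(BJ)/def2-SVP. The transition state is early in all five members. In the optimised structures, the new carbon-carbon contact spans a C5-C3 distance of 2.17 Å at the transition state of the methoxy member, a C5-C3 distance of 2.20 Å at the transition state of the methoxymethyl member and a C5-C3 distance of 2.24 Å at the transition state of the trifluoromethyl member. Beside these stand a C5-C3 distance of 2.15 Å at the transition state of the ethoxy member and a C5-C3 distance of 2.20 Å at the transition state of the cyclopropyl member.

Bond by bond, C5-C3 has covered 23% of the way to its product bond order at the transition state of the methoxy member, and O7-C1 has covered 12% of the way to its product bond order. For a group bound through carbon, C5-C3 has covered 22% of the way to its product bond order at the transition state of the trifluoromethyl member, and O7-C1 has covered 17% of the way to its product bond order.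

Turn last to the atoms themselves, starting with the terminal carbon of the alkyne and the oxygen of the nitrile oxide. In rising order of the charge on C3 at the transition state: the ethoxy member, -0.34 e, and the methoxy member, -0.33 e, about the same; the cyclopropyl member, -0.26 e, and the methoxymethyl member, -0.25 e, about the same; the trifluoromethyl member, -0.18 e. In rising order of the charge on O7 at the transition state: the ethoxy member, -0.37 e, and the methoxy member, -0.36 e, about the same; the cyclopropyl member, -0.31 e, and the methoxymethyl member, -0.31 e, about the same; the trifluoromethyl member, -0.27 e. The atom that bears the varied group appears in the calculation as C1 with a charge of 0.19 e at the transition state of the methoxy member, C1 with a charge of -0.01 e at the transition state of the methoxymethyl member and C1 with a charge of -0.07 e at the transition state of the trifluoromethyl member. The remaining two members show C1 with a charge of 0.19 e at the transition state of the ethoxy member and C1 with a charge of 0.01 e at the transition state of the cyclopropyl member.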